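The hydrogen member: `c1ccc(/[N:5]=[CH:3]/[O:9][c:2]2ccccc2)cc1>>c1ccc([N:5]([CH:3]=[O:9])[c:2]2ccccc2)cc1`

The difluoromethyl member: `FC(F)c1cc[c:2]([O:9]/[CH:3]=[N:5]/c2ccccc2)cc1>>FC(F)c1cc[c:2]([N:5](c2ccccc2)[CH:3]=[O:9])cc1`

As drawn, from left to right, either reaction is a Chapman rearrangement.

The single change between the two structures is one ring substituent: the difluoromethyl member carries a difluoromethyl group at a ring position where the hydrogen member carries a plain hydrogen. That group stands on the ring bound to O9, on the carbon straight across from C2, the para position. It sits on no atom that gains or loses a bond and on no neighbour of such an atom; it lies further off.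

Each starting material is an aryl imidate of formic acid. Ring carbon C2 is bonded to O9, O9 to C3, and C3 carries one hydrogen and a double bond to N5. N5 bears an unsubstituted phenyl ring. In the hydrogen member, the ring on O9 is a phenyl ring too.

The same change happens in both reactions: the aryl ring shifts from oxygen to nitrogen. C2-N5 forms and C2-O9 breaks. In the same step, O9-C3 rises to a double bond and C3-N5 drops to a single bond.

Each product is a formamide, with C3 bearing its hydrogen, a carbonyl oxygen O9 and N5. The hydrogen member gives two phenyl rings on N5. The difluoromethyl member gives one phenyl ring and the ring with the difluoromethyl group on N5.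

The two barriers have the same kind of zero: the reactant at its lowest located minimum; both levels use one set of geometries, optimised at B3LYP-D3(BJ)/def2-SVP; two barriers that lie 1.0 kcal/mol or less apart count as too close to call; the kind of energy and the medium stay the same throughout: electronic energy, in the gas phase.

At M06-2X/def2-TZVP one finds a barrier of 48.5 kcal/mol for the hydrogen member and of 46.3 kcal/mol for the difluoromethyl member: the difluoromethyl member has the lower barrier, by 2.2 kcal/mol.

The hydrogen member's barrier stands at 45.0 kcal/mol and the difluoromethyl member's at 42.8 kcal/mol at ωB97M-V/def2-TZVP: the two lie 2.2 kcal/mol apart, and the difluoromethyl member has the lower barrier.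

From M06-2X/def2-TZVP to ωB97M-V/def2-TZVP the hydrogen member's barrier moves by -3.5 kcal/mol and the difluoromethyl member's by -3.5 kcal/mol: taken as the difluoromethyl member's barrier less the hydrogen member's, the gap is -2.2 kcal/mol before the change and after, the same to the tenth.

For the 178 pairs counted in this class, which 132 reactions make up, a barrier's move has a median size of 3.0 kcal/mol, a gap's move one of 0.3 kcal/mol, and eight of ten gaps move by no more than 0.5 kcal/mol; the order that is called at M06-2X/def2-TZVP, in 97 pairs, stands at ωB97M-V/def2-TZVP in 88, is turned round in none and is too close to call in 9; the count takes in this pair too.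

Should a further pair of this class come up, the gap at M06-2X/def2-TZVP stands for the gap at ωB97M-V/def2-TZVP, give or take 0.5 kcal/mol in eight cases of ten; the barriers themselves move at least twice as far: 3.0 kcal/mol in the median against 0.3 kcal/mol; how true either level is lies outside these numbers.

The gap of this pair moves by 0.0 kcal/mol, which lies within the 0.5 kcal/mol that covers eight cases of ten; the pair's order holds: the difluoromethyl member has the lower barrier at M06-2X/def2-TZVP and at ωB97M-V/def2-TZVP.

How often such an estimate holds was counted on some computed cases of the class; for further cases it may hold less often.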